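Question: what barrier stands before the loss of dihydrogen from `FC(F)(F)[C:9]1=[CH:7][CH2:8]O[CH2:6]1` to give `FC(F)(F)c1ccoc1`, and what does the transition state look like?

The forecaster reasoned that this was a concerted elimination across the ring, with H8-C8 and C6-H6 stretching while H8 and H6 approached each other. The ring of the reactant has five members. Its oxygen lies between C8 and C6, C8 bears H8 and C6 bears H6. C7 and C9 share the double bond, and C9 carries the trifluoromethyl group. H8-C8 and C6-H6 break and H8-H6 forms; C8-C7 and C9-C6 gain double-bond character, and C7-C9 drops to a single bond.

The forecaster argued that the step had to pay for two strong bonds to carbon and would get back only one new bond and the stabilisation of the furan ring. It reasoned that this stabilisation would be weaker than in a six-membered carbocyclic analogue. It judged that the trifluoromethyl group would have only a small effect on the barrier. The forecaster reasoned that the two breaking bonds were of the same type and that the group would add little asymmetry, so a nearly symmetric, central transition state should result. It expected both breaking bonds to be stretched by similar amounts, with C6-H6 a touch longer since C6 stood next to the substituted carbon.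

Now the energies. Unless something else is named, an energy here is a free energy (harmonic, 1 M) at B3LYP-D3(BJ)/def2-TZVP on geometries from B3LYP-D3(BJ)/def2-SVP in the gas phase, and a barrier is counted from the reactant at its lowest located minimum. The overall change comes to a -0.2 kcal/mol reaction energy in free energy (harmonic, 1 M) between the separate, relaxed molecules of the two sides at B3LYP-D3(BJ)/def2-TZVP//B3LYP-D3(BJ)/def2-SVP in the gas phase. The climb comes out as a 49.4 kcal/mol barrier in free energy (harmonic, 1 M) above the reactant at its lowest located minimum at B3LYP-D3(BJ)/def2-TZVP//B3LYP-D3(BJ)/def2-SVP in the gas phase. The blind forecast of 58.0 kcal/mol for the barrier in free energy (harmonic, 1 M) above the reactant at its lowest located minimum at B3LYP-D3(BJ)/def2-TZVP//B3LYP-D3(BJ)/def2-SVP in the gas phase was 8.6 kcal/mol too high.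

Next, the geometry. The two breaking bonds start from H8-C8 measuring 1.11 Å at the reactant end of the path and C6-H6 measuring 1.11 Å. The optimised saddle point has H8-C8 measuring 1.52 Å at the transition state. The forecast of 1.43 Å for H8-C8 was 0.09 Å too short, which counts as a hit. Its partner on the other side of the oxygen shows C6-H6 measuring 1.50 Å. The forecast of 1.46 Å for C6-H6 was 0.04 Å too short, which counts as a hit. Next comes H8-H6 measuring 1.05 Å, against H8-H6 measuring 0.76 Å at the product end of the path.

How far have the bonds come? By bond order is meant the Wiberg bond order in the IAO basis, by charge the IAO charge, at B3LYP-D3(BJ)/def2-SVP. The saddle point carries H8-C8 with a bond order of 0.45 at the transition state and C6-H6 with a bond order of 0.46, beside H8-H6 with a bond order of 0.43. Around the ring it has C8-C7 with a bond order of 1.25, C9-C6 with a bond order of 1.21 and C7-C9 with a bond order of 1.59. The departing atoms can be traced as well: the path starts with a charge of 0.13 e on H8 at the reactant end of the path and reaches a charge of 0.01 e on H8 at the transition state. On the other side stand a charge of 0.13 e on H6 at the reactant end of the path and a charge of 0.01 e on H6 at the transition state. The path runs in one stage, and along the path H8-C8 and C6-H6 change together. H8-C8 has covered 51% of the way to its product bond order at the transition state, and C6-H6 has covered 50% of the way to its product bond order. H8-H6 has covered 43% of the way to its product bond order. On average the three forming and breaking bonds stand at 48% of their change in bond order. The blind forecast that the transition state would be central holds: this is a central transition state.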